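`c1ccc([C:3]#[N+:9][S-:6])cc1.FC(F)(F)OC[C:1]#[CH:2]`

Look first at what sits on the reacting atoms. C3 carries a phenyl ring and a triple bond to N9, and N9 carries S6, the atom with the formal negative charge. On the other partner, C1 and C2 share a triple bond; C2 bears a hydrogen, and C1 bears a methylene group with a trifluoromethoxy group on it. Here is the step as drawn: `c1ccc([C:3]#[N+:9][S-:6])cc1.FC(F)(F)OC[C:1]#[CH:2]>>FC(F)(F)OC[c:1]1[s:6][n:9][c:3](-c2ccccc2)[cH:2]1`.

As drawn, from left to right, this step is a 1,3-dipolar cycloaddition of a nitrile sulfide to an alkyne.

C3-C2 forms, and S6-C1 forms. The product holds a five-membered ring.

How high should the climb be? The forecaster reasoned that this dipole was high in energy and reactive toward alkynes, with a high-lying filled orbital on sulfur. It thought that the phenyl group on C3 would stabilise the dipole slightly. The forecaster expected the trifluoromethoxymethyl group to lower the alkyne's empty orbital and to help the reaction. And the energy of the whole step? Two pi bonds and the weak dipole should give way to two new sigma bonds and an aromatic ring, and that trade should make the reaction energy clearly negative.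

What does the calculation say about the climb? What follows is electronic energy at ωB97M-V/def2-TZVP on geometries from B3LYP-D3(BJ)/def2-SVP in the gas phase, with each barrier counted from the separated molecules, wherever nothing else is named. The climb comes out as an 8.2 kcal/mol barrier above the separated molecules, in electronic energy at ωB97M-V/def2-TZVP//B3LYP-D3(BJ)/def2-SVP in the gas phase. The blind forecast of 11.0 kcal/mol for the barrier in electronic energy above the separated molecules at ωB97M-V/def2-TZVP//B3LYP-D3(BJ)/def2-SVP in the gas phase came out 2.8 kcal/mol too high.

Now walk through the kinds of energy. Zero-point energy is the vibrational energy that a molecule keeps even at absolute zero. Next comes an 8.6 kcal/mol barrier above the separated molecules, in electronic energy with zero-point energy at ωB97M-V/def2-TZVP//B3LYP-D3(BJ)/def2-SVP in the gas phase. Then you meet an 8.4 kcal/mol barrier above the separated molecules, in enthalpy at ωB97M-V/def2-TZVP//B3LYP-D3(BJ)/def2-SVP in the gas phase. Free energy is the next stop, with a 20.3 kcal/mol barrier above the separated molecules, in free energy (harmonic, 1 atm) at ωB97M-V/def2-TZVP//B3LYP-D3(BJ)/def2-SVP in the gas phase. The treatment of the low modes brings you to a 21.7 kcal/mol barrier above the separated molecules, in free energy (low modes after Grimme, 1 atm) at ωB97M-V/def2-TZVP//B3LYP-D3(BJ)/def2-SVP in the gas phase. What of the standard state? The harmonic route arrives at an 18.4 kcal/mol barrier above the separated molecules, in free energy (harmonic, 1 M) at ωB97M-V/def2-TZVP//B3LYP-D3(BJ)/def2-SVP in the gas phase. The route through the treated low modes ends on a 19.8 kcal/mol barrier above the separated molecules, in free energy (low modes after Grimme, 1 M) at ωB97M-V/def2-TZVP//B3LYP-D3(BJ)/def2-SVP in the gas phase.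

From where do you count? Every barrier so far stood on the separated molecules. The two partners also meet in a complex at the reactant end of the path, a minimum of its own. Start from that complex and you read a 15.5 kcal/mol barrier above the complex of the two partners, in electronic energy at ωB97M-V/def2-TZVP//B3LYP-D3(BJ)/def2-SVP in the gas phase. With the treated low modes, that start gives a 16.2 kcal/mol barrier above the complex of the two partners, in free energy (low modes after Grimme, 1 atm) at ωB97M-V/def2-TZVP//B3LYP-D3(BJ)/def2-SVP in the gas phase. Counted from the complex of the two partners the barrier in electronic energy at B3LYP-D3(BJ)/def2-SVP in the gas phase is 9.6 kcal/mol higher than counted from the separated molecules. Keep basis-set superposition in mind: with a double-zeta basis, partners that sit close use each other's basis functions, so the complex and the saddle point both come out a few kcal/mol too low relative to the separated molecules.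

Where does the step lead? The path ends with a reaction energy that comes to -79.6 kcal/mol between the minima at the two ends of the path, in electronic energy at ωB97M-V/def2-TZVP//B3LYP-D3(BJ)/def2-SVP in the gas phase. The same path carries a reaction energy that comes to -71.5 kcal/mol between the minima at the two ends of the path, in electronic energy at B3LYP-D3(BJ)/def2-SVP in the gas phase. The step as a whole has a reaction energy that comes to -87.2 kcal/mol between the separate, relaxed molecules of the two sides, in electronic energy at ωB97M-V/def2-TZVP//B3LYP-D3(BJ)/def2-SVP in the gas phase. The blind forecast of -58.0 kcal/mol for the reaction energy in electronic energy between the separate, relaxed molecules of the two sides at ωB97M-V/def2-TZVP//B3LYP-D3(BJ)/def2-SVP in the gas phase came out 29.2 kcal/mol too high.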